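`C=C/[CH:6]=[N+:4](/C)[O-:2].FC(F)[C:5]#[CH:8]>>C=C[C@H:6]1[N:4](C)[O:2][CH:8]=[C:5]1C(F)F`

`C=C/[CH:6]=[N+:4](/C)[O-:2].N#CC[C:5]#[CH:8]>>C=C[C@H:6]1[N:4](C)[O:2][CH:8]=[C:5]1CC#N`

The pair shown is made of two reactions of a single class: from left to right as drawn, a 1,3-dipolar cycloaddition of a nitrone to an alkyne each time.

Both reactions start from the same nitrone. In it, C6 carries a vinyl group and is double-bonded to N4, while N4 carries a methyl group and O2, with a positive formal charge on N4 and a negative one on O2. The partner on each left-hand side is a terminal alkyne with the triple bond C5-C8, a hydrogen on C8 and the varied group on C5. Each right-hand side is a single molecule containing a ring of five atoms: C6, N4, O2, C8 and C5. For both members, the right-hand side has two bonds that the left-hand side lacks, C6-C5 and O2-C8, and these close the ring. C6-N4 drops to a single bond, C5-C8 drops to a double bond, and the formal charges on N4 and O2 are gone. The one group that is changed stands on C5, an atom whose bonds change, on both sides of each reaction. In the difluoromethyl member, the carbon of the difluoromethyl group is bonded directly to C5. In the cyanomethyl member, a methylene carbon is bonded to C5, and the cyano group stands on that methylene carbon, one carbon away from C5.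

The four numbers rest on the structures optimised in the gas phase; only the medium changes; the reaction energies stay electronic and at B3LYP-D3(BJ)/def2-SVP; a difference of 1.0 kcal/mol or less is too close to call; above that, the lower reaction energy is the more negative or less positive one; right-hand side less left-hand side, taken between the separate, relaxed molecules of the two sides: that is either member's reaction energy.

The difluoromethyl member's reaction energy in the gas phase amounts to -49.0 kcal/mol, the cyanomethyl member's to -46.2 kcal/mol, so that the difluoromethyl member lies 2.8 kcal/mol lower.

In a conductor-like polarizable continuum model of acetonitrile the reaction energy of the difluoromethyl member is -43.4 kcal/mol and that of the cyanomethyl member -40.5 kcal/mol; the two differ by 2.9 kcal/mol, with the difluoromethyl member the lower.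

The difference, the cyanomethyl member's reaction energy less the difluoromethyl member's, is what a formal exchange would cost or give: the cyanomethyl member's reaction forwards together with the difluoromethyl member's backwards.

Putting the conductor-like model of acetonitrile in place of the gas phase shifts the difluoromethyl member's reaction energy by +5.6 kcal/mol and the cyanomethyl member's by +5.7 kcal/mol; with its sign, the difference is +2.8 kcal/mol before and +2.9 kcal/mol after the change, 0.1 kcal/mol apart.

From 307 reactions of this class 301 pairs were formed and counted: the median shift of a reaction energy is 5.4 kcal/mol in size, the median change of a difference 0.4 kcal/mol; eight in ten differences change by 1.0 kcal/mol or less; for the 193 pairs that can be ranked in the gas phase, the ranking in the conductor-like model of acetonitrile is the same in 174, reversed in none and too close to call in 19; that count includes this pair.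

In the case of one more pair from this class, the difference in the conductor-like model of acetonitrile can be put equal to the one in the gas phase, a rule that is off by 1.0 kcal/mol or less eight times out of ten; of the 193 ranked pairs the ranking survives in 174; for a single reaction energy the median shift is 5.4 kcal/mol, two times the difference's 0.4 kcal/mol or more; the counts compare one setting with the other and give no verdict on the continuum model.

In this pair the difference changes by 0.1 kcal/mol, within the rule's 1.0 kcal/mol; the difluoromethyl member stays the lower member, in the gas phase and in the conductor-like model of acetonitrile.

How often such an estimate holds was counted on some computed cases of the class; for further cases it may hold less often.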